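`O=[C:6]=[C:8](Cl)Cl.COC(OC)[C:9]#[C:2]C`

C8-C9 and C6-C2 are the two bonds to make, reading off `O=[C:6]=[C:8](Cl)Cl.COC(OC)[C:9]#[C:2]C>>COC(OC)[C:9]1=[C:2](C)[C:6](=O)[C:8]1(Cl)Cl`. No bond is drawn as breaking outright, but C8-C6 drops to a single bond, and C2-C9 is drawn triple on the left and double on the right.

As drawn, from left to right, this step is a [2+2] cycloaddition of a ketene with an alkyne to a cyclobutenone.

Partner A is `O=[C:6]=[C:8](Cl)Cl`, which bears C6 and C8, and partner B is `C[C:2]#[C:9]C(OC)OC`, which bears C2 and C9. Now the groups on the reacting atoms. C8 bears two chlorine atoms, and C6 bears the oxygen, which is still there as the ring carbonyl in the product. C2 bears a methyl group, and C9 bears the carbon with the two methoxy groups. The product is drawn with a four-membered ring. The two ends of each partner carry different groups, so the two new bonds have different surroundings.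

Open points for these notes: do C8-C9 and C6-C2 grow at the same pace, or does one get ahead? Where between reactant and product does the transition state lie? Which partner gives electrons, and what does it cost to bend each one into shape? How high is the climb, and where does the step end?

A convention to keep in mind from here on: the bond orders are of Wiberg's kind, in the IAO basis and the charges are IAO charges, at B3LYP-D3(BJ)/def2-SVP.

The optimised transition state has lengths of 2.73 Å for C8-C9 and 1.70 Å for C6-C2 at the transition state. For reference, the finished ring has a C8-C9 distance of 1.51 Å at the product end of the path and a C6-C2 distance of 1.50 Å. On the pace of the two new bonds, at the transition state, C8-C9 is less advanced than C6-C2. In numbers, C8-C9 has made 14% of its change in bond order at the transition state, while C6-C2 has made 58% of its change in bond order. The drawn multiple bonds at that point stand as C8-C6 with a bond order of 1.40 and C2-C9 with a bond order of 2.19. As for the place on the path, the transition state is early, and the two forming bonds have made 36% of their change in bond order on average at the transition state.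

What moves in the crossing of the saddle point? The structure has a single imaginary frequency of 94i cm-1, and of the stretching of the two forming bonds in the imaginary mode, C6-C2 makes up 88%.

Which partner gives electrons? In the calculation, partner B has given up 0.31 e of charge at the transition state. The orbitals sit beside that charge flow: the gap from the HOMO of partner B to the LUMO of partner A at B3LYP-D3(BJ)/def2-SVP, 4.5 eV, is smaller than the gap from the HOMO of partner A to the LUMO of partner B at B3LYP-D3(BJ)/def2-SVP, 7.4 eV.

Now the energies. The level is ωB97M-V/def2-TZVP//B3LYP-D3(BJ)/def2-SVP in the gas phase, the energies are given in free energy (harmonic, 1 M) and a barrier is counted from the separated molecules, unless something else is named. The climb comes out as a barrier of 27.8 kcal/mol at ωB97M-V/def2-TZVP//B3LYP-D3(BJ)/def2-SVP in the gas phase, in free energy (harmonic, 1 M), above the separated molecules.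

What does the bending cost each partner? Here the electronic distortion energy of partner A at B3LYP-D3(BJ)/def2-SVP in the gas phase, 29.9 kcal/mol, is larger than that of partner B, 8.5 kcal/mol. The whole balance at the saddle point goes like this: the 29.9 kcal/mol of electronic energy to distort partner A, the 8.5 kcal/mol of electronic energy to distort partner B and the electronic interaction energy of -30.5 kcal/mol between them add up to the barrier of 7.9 kcal/mol in electronic energy above the separated molecules at B3LYP-D3(BJ)/def2-SVP in the gas phase.

Last open point, the end of the step: the calculation places it at a -43.6 kcal/mol reaction energy at ωB97M-V/def2-TZVP//B3LYP-D3(BJ)/def2-SVP in the gas phase, in free energy (harmonic, 1 M), between the separate, relaxed molecules of the two sides.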